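How high is the barrier of the step below, how long are its two forming bonds at the transition state, and is that transition state early?

The forecaster could see this reaction as drawn, `C/[N+:4]([CH2-:7])=[CH:3]\[C:9](C)=O.FC(F)C[C:5]#[CH:2]>>C[N:4]1[CH2:7][CH:2]=[C:5](CC(F)F)[C@@H:3]1[C:9](C)=O`, along with the bonds that change, and it could see no number of the calculation. As drawn, from left to right, this step is a 1,3-dipolar cycloaddition of an azomethine ylide to an alkyne. Partner A is `[CH2-:7]/[N+:4](C)=[CH:3]/[C:9](C)=O`, which bears C3, N4, C7 and C9, and partner B is `[CH:2]#[C:5]CC(F)F`, which bears C2 and C5. In partner A, C3 carries the acetyl group and is doubly bonded to the positively charged N4. That nitrogen bears a methyl group and the negatively charged methylene carbon C7. In partner B, C2 is the terminal carbon of the triple bond and carries one hydrogen, while C5 carries the difluoroethyl chain. Two bonds form, C3-C5 and C7-C2. The product `CC(=O)[C@H]1C(CC(F)F)=CCN1C` holds a five-membered ring with one nitrogen in it.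

The forecaster reasoned that C7 would be the most nucleophilic end of the ylide, being its bare methylene terminus. It reasoned that C2 would be the more electrophilic end of the triple bond, since the difluoroethyl chain on C5 should withdraw electron density. It expected C7-C2 to be the shorter of the two new bonds at the transition state. It expected C3-C5 to be the longer, since that bond would join two substituted carbons. The forecaster thought that the acetyl group would dampen the reactivity of the ylide and that the alkyne would have no conjugating group to activate it. It assumed that bringing two molecules together would add an entropic cost. It inferred its value for the barrier from these points. The forecaster reasoned that forming two strong new bonds would release a great deal of energy. It concluded that the transition state should be early, with both bonds still long and the ring far from closed.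

Now to the calculation. Here the level is ωB97M-V/def2-TZVP//B3LYP-D3(BJ)/def2-SVP in the gas phase, energies are told in free energy (harmonic, 1 atm) and a barrier is measured from the separated molecules, save where something else is named. Along the path the bonds change in one stage, and the saddle point between the two ends carries a single imaginary frequency of 350i cm-1. Across the whole step the calculation places a reaction energy of -58.2 kcal/mol between the separate, relaxed molecules of the two sides, in free energy (harmonic, 1 atm) at ωB97M-V/def2-TZVP//B3LYP-D3(BJ)/def2-SVP in the gas phase.

How high is the climb to the saddle point? Keeping the structures of the saddle point and of the minima on both sides as B3LYP-D3(BJ)/def2-SVP gave them, the barrier in free energy (harmonic, 1 atm) above the separated molecules in the gas phase is 14.3 kcal/mol at B3LYP-D3(BJ)/def2-SVP, 21.6 kcal/mol at B3LYP/6-31G(d), 17.2 kcal/mol at B3LYP-D3(BJ)/def2-TZVP, 18.0 kcal/mol at M06-2X/def2-TZVP and 17.4 kcal/mol at ωB97M-V/def2-TZVP. The blind forecast of 23.0 kcal/mol for the barrier in free energy (harmonic, 1 atm) above the separated molecules at ωB97M-V/def2-TZVP//B3LYP-D3(BJ)/def2-SVP in the gas phase came out 5.6 kcal/mol too high.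

The geometry of the saddle point answers the question on the two new bonds. The optimised structure has C7-C2 at 2.28 Å at the transition state. The forecast of 2.20 Å for C7-C2 came out 0.08 Å too short, which counts as a hit. Its partner in the ring closure stands at C3-C5 at 2.54 Å. On that bond, the forecast of 2.50 Å for C3-C5 came out 0.04 Å too short, which counts as a hit. In the finished ring the same two bonds come to C3-C5 at 1.52 Å at the product end of the path and C7-C2 at 1.50 Å. The motion across the saddle point is divided as well: of the stretching of the two forming bonds in the imaginary mode, C3-C5 makes up 26%, and of the stretching of the two forming bonds in the imaginary mode, C7-C2 makes up 74%.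

What does it cost the two partners to reach this geometry? The electronic distortion energy of partner B at B3LYP-D3(BJ)/def2-SVP in the gas phase, 8.6 kcal/mol, is larger than that of partner A, 7.3 kcal/mol. Against these costs stands an electronic interaction energy of -15.0 kcal/mol between the two distorted partners at the transition state at B3LYP-D3(BJ)/def2-SVP in the gas phase.

For the electronic picture of the saddle point, the charges are IAO charges and the bond orders are of Wiberg's kind, in the IAO basis, at B3LYP-D3(BJ)/def2-SVP. Partner A has given up 0.10 e of charge at the transition state, and partner B has taken up 0.10 e of charge at the transition state. Among the bonds already present in the partners, the structure has a bond order of 2.58 for C5-C2 at the transition state, a bond order of 1.17 for C3-C9 and a bond order of 1.39 for C7-N4.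

How far have the new bonds come? The saddle point has a bond order of 0.19 for C3-C5 and a bond order of 0.29 for C7-C2. C3-C5 stands at 19% of its change in bond order, and C7-C2 stands at 28% of its change in bond order. The two forming bonds have made 24% of their change in bond order on average. The blind forecast that the transition state would be early holds: the transition state is early.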